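Look at the left-hand side of this step with me: `CO[C:4]([O:9][C@@H:7]([Si](C)(C)C)[CH:3]=[CH2:6])=[CH2:1]>>CO[C:4](=[O:9])[CH2:1][CH2:6]/[CH:3]=[CH:7]/[Si](C)(C)C`. What sits on the reacting atoms? C4 carries a methoxy group and O9, and a double bond joins it to the methylene end C1. C7, on the other side of O9, carries a trimethylsilyl group, one hydrogen and the vinyl group made up of C3 and C6.

Now read across to the right-hand side. C1-C6 forms and O9-C7 breaks. C4-O9 rises to a double bond, and C7-C3 rises to a double bond. C1-C4 drops to a single bond, and C3-C6 drops to a single bond. What kind of step is that? As drawn, from left to right, this step is a Claisen-type [3,3]-sigmatropic rearrangement of an allyl vinyl or allyl aryl ether, sulfide or amine.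

The saddle point and the minima on both sides were optimised at B3LYP-D3(BJ)/def2-SVP, and every other level here is a single point on those geometries. At the saddle point the reacting atoms form a ring of six atoms, in a boat shape. Two questions are open for you. How high is the barrier to this step? And how far does that number differ from one level to another?

Here the level is B3LYP-D3(BJ)/def2-SVP in the gas phase, energies are told in electronic energy and a barrier is measured from the reactant at its lowest located minimum, save where something else is named. In the calculation, the step faces a 19.7 kcal/mol barrier at B3LYP-D3(BJ)/def2-SVP in the gas phase, in electronic energy, above the reactant at its lowest located minimum. What do the single points say? The next one gives you an 18.1 kcal/mol barrier at B3LYP-D3(BJ)/def2-TZVP//B3LYP-D3(BJ)/def2-SVP in the gas phase, in electronic energy, above the reactant at its lowest located minimum. Then comes a 26.8 kcal/mol barrier at M06-2X/def2-TZVP//B3LYP-D3(BJ)/def2-SVP in the gas phase, in electronic energy, above the reactant at its lowest located minimum. And the calculation also offers you a 23.0 kcal/mol barrier at PBE0-D3(BJ)/def2-SVP//B3LYP-D3(BJ)/def2-SVP in the gas phase, in electronic energy, above the reactant at its lowest located minimum.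

Now turn to the product, taken against the reactant. The step ends with a reaction energy of -38.7 kcal/mol at B3LYP-D3(BJ)/def2-SVP in the gas phase, in electronic energy, between the reactant and the product, each at its lowest located minimum. Beside it stands a reaction energy of -38.9 kcal/mol at B3LYP-D3(BJ)/def2-TZVP//B3LYP-D3(BJ)/def2-SVP in the gas phase, in electronic energy, between the reactant and the product, each at its lowest located minimum. You also have a reaction energy of -37.3 kcal/mol at M06-2X/def2-TZVP//B3LYP-D3(BJ)/def2-SVP in the gas phase, in electronic energy, between the reactant and the product, each at its lowest located minimum. The set closes with a reaction energy of -40.5 kcal/mol at PBE0-D3(BJ)/def2-SVP//B3LYP-D3(BJ)/def2-SVP in the gas phase, in electronic energy, between the reactant and the product, each at its lowest located minimum.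

How large is each shift in the barrier, set against the level of the geometry? Go through the levels in the same order as before. In electronic energy in the gas phase, the change from B3LYP-D3(BJ)/def2-SVP to B3LYP-D3(BJ)/def2-TZVP//B3LYP-D3(BJ)/def2-SVP lowers the barrier, counted from the reactant at its lowest located minimum, by 1.6 kcal/mol. Turn to the next single point: in electronic energy in the gas phase, the change from B3LYP-D3(BJ)/def2-SVP to M06-2X/def2-TZVP//B3LYP-D3(BJ)/def2-SVP raises the barrier, counted from the reactant at its lowest located minimum, by 7.1 kcal/mol. And for the remaining one, in electronic energy in the gas phase, the change from B3LYP-D3(BJ)/def2-SVP to PBE0-D3(BJ)/def2-SVP//B3LYP-D3(BJ)/def2-SVP raises the barrier, counted from the reactant at its lowest located minimum, by 3.3 kcal/mol.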